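The step is drawn as `[O-:9][C:4]([C@H]1N(Cc2c1cccc2)NC(c1ccc(c(c1)S(N)(=O)=O)Cl)=O)=O.C[CH2:5][Br:7]>>S(N)(=O)(=O)c1cc(C(NN2Cc3ccccc3[C@H]2[C:4](=O)[O:9][CH2:5]C)=O)ccc1Cl.[Br-:7]`. The negatively charged O9 belongs to a carboxylate group, whose carbon C4 sits on a ring carbon next to the ring nitrogen; that ring is fused to a benzene ring, and its nitrogen bears a second nitrogen, part of an amide. In the bromoethane, C5 bears a methyl group, two hydrogens and Br7. Two bonds are drawn to change: O9-C5 forms and C5-Br7 breaks. The products are an ethyl ester and the bromide ion. The change drawn is an SN2 attack on an alkyl halide by a carboxylate. How high is the barrier of this step? Which kind of energy stands behind that number, and from what is it counted?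

A convention comes first: the zero is the separated molecules, in gas-phase electronic energy, where nothing else is named. The coordinates and energies are those of OrbMol v2, which is a neural network potential. Electronic energy opens the account, and on this convention the step has a 9.4 kcal/mol barrier above the separated molecules, in electronic energy. Free energy is the next kind on hand, and it carries a treatment of low modes. The treatment after Grimme gives each vibration an entropy between that of a harmonic oscillator and that of a free rotor, the closer to the rotor the softer the vibration, while zero-point energy and enthalpy stay harmonic. On the scale of free energy (298 K, 1 atm, low modes after Grimme), the barrier from the separated molecules is 13.7 kcal/mol above its value in electronic energy. That places the step at a 23.1 kcal/mol barrier above the separated molecules, in free energy. One starting conformer stands behind the barrier.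

From where is the barrier counted? Two partners allow two zeros: the isolated molecules, and the minimum that they form together on the reactant side. For that minimum the calculation gives a 20.2 kcal/mol barrier above the two partners' complex, in electronic energy. From the two partners' complex the electronic barrier is 10.8 kcal/mol higher than from the isolated molecules. In the other kind of energy the same minimum carries a 20.7 kcal/mol barrier above the partners' complex, in free energy. The potential was trained to match ωB97M-V in def2-TZVPD.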